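In `[CH2:3]=[N+:8]([O-:2])c1ccccc1`, the nitrone of the phenyl member, N8 bears a phenyl group and a formal positive charge. N8 is bonded to O2, which bears a formal negative charge, and by a double bond to the methylene end C3. The partner is `N#C/[CH:9]=[CH:4]/C#N`, with one cyano group on C9 and one on C4, and the same alkene serves all four members. The reaction as drawn for the phenyl member is `c1ccc([N+:8](=[CH2:3])[O-:2])cc1.N#C/[CH:9]=[CH:4]/C#N>>N#C[C@H:9]1[CH2:3][N:8](c2ccccc2)[O:2][C@@H:4]1C#N`.

Two bonds form in the same step, C3-C9 and O2-C4. C3-N8 drops to a single bond, and C9-C4 drops to a single bond. At the transition state the reacting atoms form a ring of five atoms. The product `N#C[C@H:9]1[CH2:3][N:8](c2ccccc2)[O:2][C@@H:4]1C#N` has a five-membered ring in which N8 and O2 are neighbours, and C9 and C4 each keep their cyano group.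

The other three nitrones are `[CH2:3]=[N+:8]([O-:2])C(C)(C)C`, `[CH2:3]=[N+:8]([O-:2])C1CC1` and `[CH2:3]=[N+:8]([O-:2])CC`, carrying a tert-butyl, a cyclopropyl and an ethyl group. In every member the varied group stands on N8, the atom between C3 and O2, and it takes part in neither of the new bonds. As drawn, the members fall into two pairs: phenyl and cyclopropyl put a ring on N8, while tert-butyl and ethyl put an open chain there.

The forecaster reasoned that the barrier would depend on the ease of electron donation from the nitrone to the alkene and on the cost of bending the nitrone. It judged that the ethyl group would leave a reactive nitrone with little to lose in distortion, and that this member would have the lowest barrier. The tert-butyl member was expected to lie slightly above ethyl, since its size near O2 and C3 would hinder the incoming alkene. The forecaster expected that cyclopropyl would come above both, because its ring bonds should conjugate with the nitrone and that conjugation should be partly lost at the transition state. The forecaster argued that phenyl would conjugate most strongly and would weaken the donor power of the nitrone, and that it would lose the most conjugation on bending. That reasoning would give phenyl the highest barrier of the four.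

Here the level is ωB97M-V/def2-TZVP//B3LYP-D3(BJ)/def2-SVP in the gas phase, energies are told in electronic energy and a barrier is measured from the separated molecules, save where something else is named. Across the four members the calculation finds a range of 2.6 kcal/mol between the lowest and the highest value of the barrier in electronic energy above the separated molecules at ωB97M-V/def2-TZVP//B3LYP-D3(BJ)/def2-SVP in the gas phase in the series. The blind forecast that the barriers would rise in the order the ethyl member, the tert-butyl member, the cyclopropyl member and the phenyl member does not hold: in rising order of the barrier in electronic energy above the separated molecules at ωB97M-V/def2-TZVP//B3LYP-D3(BJ)/def2-SVP in the gas phase: the phenyl member, 3.1 kcal/mol; the tert-butyl member, 4.3 kcal/mol, and the ethyl member, 4.6 kcal/mol, about the same; the cyclopropyl member, 5.7 kcal/mol.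

Which other quantity changes from member to member along with these barriers? The reaction energy is a natural candidate. In rising order of the reaction energy in electronic energy between the separate, relaxed molecules of the two sides at ωB97M-V/def2-TZVP//B3LYP-D3(BJ)/def2-SVP in the gas phase: the phenyl member, -34.5 kcal/mol; the cyclopropyl member, -32.2 kcal/mol, and the tert-butyl member, -32.0 kcal/mol, and the ethyl member, -31.6 kcal/mol, about the same.

The transition states themselves come next. The charges are IAO charges and the bond orders are of Wiberg's kind, in the IAO basis, at B3LYP-D3(BJ)/def2-SVP. One atom to compare is C9, the alkene carbon that meets C3. The optimised structures show C9 with a charge of -0.19 e at the transition state of the phenyl member and C9 with a charge of -0.20 e at the transition state of the tert-butyl member. The remaining pair has C9 with a charge of -0.19 e at the transition state of the cyclopropyl member and C9 with a charge of -0.21 e at the transition state of the ethyl member.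

Each transition state also has its own place along its path. The transition state of the phenyl member is early. In the calculation, the transition state of the tert-butyl member is central, the transition state of the cyclopropyl member is central and the transition state of the ethyl member is central.

Now the length of O2-C4. In rising order of the length of O2-C4 at the transition state: the tert-butyl member, 2.01 Å, and the ethyl member, 2.03 Å, about the same; the cyclopropyl member, 2.09 Å, and the phenyl member, 2.10 Å, about the same. Does this distance go along with the barrier?

Among the four members, in two of the four pairs that differ in both, the lower barrier in electronic energy above the separated molecules at ωB97M-V/def2-TZVP//B3LYP-D3(BJ)/def2-SVP in the gas phase goes with the shorter O2-C4 distance at the transition state, in the other two with the longer: the two do not go one way together; in one further pair the barrier differs though that distance does not.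

Now the length of C3-C9. In rising order of the length of C3-C9 at the transition state: the cyclopropyl member, 2.02 Å, and the tert-butyl member, 2.03 Å, about the same; the ethyl member, 2.07 Å, and the phenyl member, 2.10 Å, about the same. And does this distance go along with the barrier?

Among the four members, in every pair that differs in both, the lower barrier in electronic energy above the separated molecules at ωB97M-V/def2-TZVP//B3LYP-D3(BJ)/def2-SVP in the gas phase goes with the longer C3-C9 distance at the transition state; in two further pairs the barrier differs though that distance does not.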